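The reacting atoms of `C=CC(=O)[C@@H]1C[C@@H:1]2[CH:2]=[N:8][C@H:7]1[N:6]=[N:5]2>>C=CC(=O)[C@@H]1C[CH:1]=[CH:2][N:8]=[CH:7]1.[N:5]#[N:6]` are C1, N5, N6 and C7, and each of the two carbons among them carries one hydrogen. Next to C7 stands a ring carbon bearing an acryloyl group, a carbonyl carbon with a vinyl group on it. Next to C1 stands a ring methylene group. The other carbon neighbour of C1 is C2, which carries one hydrogen and is doubly bonded to N8. N8 is in turn bonded to C7, so C7 carries two nitrogens, N6 and N8, while C1 carries one, N5.

What is the reactant as a whole? In `C=CC(=O)[C@@H]1C[C@@H:1]2[CH:2]=[N:8][C@H:7]1[N:6]=[N:5]2`, C1 and C7 are the bridgeheads of a bicycle, linked by three bridges of two atoms each. One bridge is N5 and N6, joined by a double bond. One is C2 and N8, also joined by a double bond. The third is the methylene carbon and the carbon with the acryloyl group, joined by a single bond. Any two of these bridges, with C1 and C7, make a six-membered ring.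

What comes out at the other end? One product is `[N:5]#[N:6]`, built from N5 and N6. The other is `C=CC(=O)[C@H]1[CH:7]=[N:8][CH:2]=[CH:1]C1`, a six-membered ring that runs through N8, C7, the carbon with the acryloyl group, the methylene carbon, C1 and C2.

As drawn, from left to right, this step is a retro-Diels-Alder loss of dinitrogen from the bicyclic adduct of an azine and an alkene.

Which bonds break? Two do: C1-N5 and N6-C7. Each joins a bridgehead carbon to the nitrogen bridge, and their loss frees N5 and N6 as one molecule. No bond forms between atoms that were apart in the reactant.

What becomes of the bonds that remain? As drawn, N5-N6 rises to a triple bond. C1-C2 rises to a double bond. C7-N8 rises to a double bond. N8-C2 drops to a single bond.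

Where do the groups stand in the ring product? The carbon with the acryloyl group keeps its hydrogen and now lies next to C7, which is doubly bonded to N8. The methylene carbon lies next to C1, which is doubly bonded to C2.

How far a bond has come means the share that it has made of its change in Wiberg bond order between the path's two ends; energies are electronic, at B3LYP-D3(BJ)/def2-SVP, in the gas phase, counted from the minimum at the reactant end of the path. The step has a barrier of 7.7 kcal/mol and a reaction energy of -31.7 kcal/mol. At the saddle point C1-N5 measures 1.85 Å (bond order 0.56) and N6-C7 measures 1.80 Å (bond order 0.58).

On the mean the two breaking bonds have come 39% of their way at the saddle point; the 376 steps of its class computed alike show a median of 39%, eight of ten between 36% and 42%: this step lies inside that span. Cut in two at their median reaction energy, -35.3 kcal/mol, these steps stand so: the more downhill half has its saddle points at a median of 38%, the other half at 39%: within a point of each other: in this class the two halves do not part; this step is of the less downhill half. Three classes computed alike, in the order of their median reaction energies, each with that median and with the median of how far the bonds have come at its saddle points: this step's class, 376 steps: -35.3 kcal/mol, 39%; a 1,3-dipolar cycloaddition of a nitrone to an alkene, 407 steps: -20.2 kcal/mol, 39%; a loss of carbon monoxide from a pyrrole-2,3-dione to an imidoylketene, 227 steps: +38.0 kcal/mol, 74%. Within 3 points of the median of this step's class: there lie eight of ten or more of its steps, and so much a next step of the class has to allow for. At the more reliable ωB97M-V/def2-TZVP the median reaction energy for the loss of carbon monoxide from a pyrrole-2,3-dione to an imidoylketene would be about +29 kcal/mol in place of +38.0 kcal/mol.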